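Start at the reacting atoms, as drawn. In `C[N+:2](=[CH2:5])[N-:7]C(=O)C(F)(F)F`, N2 carries a methyl group, C5 is a methylene end, and N7 carries a trifluoroacetyl group, bound through its carbonyl carbon. In `Fc1ccc([C:6]#[CH:3])cc1`, C6 carries a phenyl ring with fluorine para to the alkyne, and C3 carries one hydrogen. The step as a whole: `C[N+:2](=[CH2:5])[N-:7]C(=O)C(F)(F)F.Fc1ccc([C:6]#[CH:3])cc1>>C[N:2]1[CH2:5][C:6](c2ccc(F)cc2)=[CH:3][N:7]1C(=O)C(F)(F)F`. As drawn, from left to right, this step is a 1,3-dipolar cycloaddition of an azomethine imine to an alkyne. The azomethine imine is a three-atom chain of C5, N2 and N7, with a double bond between C5 and N2 and a single bond between N2 and N7. The formal plus charge stands on N2, the formal minus charge on N7. The alkyne is a terminal one, with its triple bond between C6 and C3. The right side is a single molecule, `C[N:2]1[CH2:5][C:6](c2ccc(F)cc2)=[CH:3][N:7]1C(=O)C(F)(F)F`, with a five-membered ring made of N2, C5, C6, C3 and N7. Two bonds form. C5-C6 is a new bond from the methylene end to the alkyne carbon that bears the aryl ring, and N7-C3 is a new bond from the acylated nitrogen to the alkyne carbon that bears the hydrogen. No bond breaks outright. C5-N2 drops to a single bond. C6-C3 drops to a double bond, the one double bond in the new ring. Both formal charges are gone, and N2 and N7 are neutral neighbours. N7 now has three single bonds: to N2, to C3 and to the carbonyl carbon. One set of geometries, optimised at B3LYP-D3(BJ)/def2-SVP, serves both levels; the comparison is of electronic energies in the gas phase; a reaction energy is the difference between the separate, relaxed molecules of the two sides. The reaction energy of this step is -61.4 kcal/mol at B3LYP-D3(BJ)/def2-SVP, -52.7 kcal/mol at B3LYP-D3(BJ)/def2-TZVP; the shift is +8.7 kcal/mol. Within the class, over 448 counted steps, shifts run from +8.2 kcal/mol to +10.2 kcal/mol in eight cases of ten, with a median of +9.2 kcal/mol; this step is among those counted and lies inside that span. With a further step of this class in hand, the estimate of the reaction energy at B3LYP-D3(BJ)/def2-TZVP is the value at B3LYP-D3(BJ)/def2-SVP plus 9.2 kcal/mol, allowing 1.0 kcal/mol (how far that span reaches from its median); the margin is on the shift between the two levels alone, not on how accurate either level is. On this step: -61.4 kcal/mol plus 9.2 kcal/mol gives -52.2 kcal/mol, against -52.7 kcal/mol at B3LYP-D3(BJ)/def2-TZVP, 0.5 kcal/mol away, inside the margin; the rule aside, 8.7 kcal/mol separates the value at B3LYP-D3(BJ)/def2-SVP from the value at B3LYP-D3(BJ)/def2-TZVP.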